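`Cc1ccc([N+:9]([CH-:5][C:1](C)=[CH2:4])=[CH2:2])cc1>>Cc1ccc([N:9]2[CH:5]=[C:1](C)[CH2:4][CH2:2]2)cc1`

`COc1ccc([N+:9]([CH-:5][C:1](C)=[CH2:4])=[CH2:2])cc1>>COc1ccc([N:9]2[CH:5]=[C:1](C)[CH2:4][CH2:2]2)cc1`

The pair shown is made of two reactions of a single class: from left to right as drawn, a 1,5-electrocyclisation of a C-vinyl azomethine ylide each time.

The 4-methylphenyl member and the 4-methoxyphenyl member share the same reacting frame. On the left-hand side of each stands an open chain: N9 carries the formal plus charge and a double bond to the methylene carbon C2, its neighbour C5 carries the formal minus charge, and C5 is joined to C1, which bears a methyl group and a double bond to the methylene end C4. On the right-hand side of each stands a neutral five-membered ring. Its ring atoms are N9, C5, C1, C4 and C2. The right-hand side has one bond that the left-hand side lacks: C2-C4 forms, and this new bond closes the ring. No bond breaks outright. N9-C2 drops to a single bond, C1-C4 drops to a single bond, and C5-C1 rises to a double bond. Both formal charges are gone. The two members differ in one group, the aryl group on N9: 4-methylphenyl in one, 4-methoxyphenyl in the other. On both sides that group sits on N9, an atom whose bonds change. The methyl or methoxy substituent that tells the two apart lies further off, on the ring carbon opposite the carbon bonded to N9.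

The four numbers rest on the structures optimised in the gas phase; the level B3LYP-D3(BJ)/def2-SVP and electronic energy are common to the four reaction energies; right-hand side less left-hand side, taken between the reactant and the product, each at its lowest located minimum: that is either member's reaction energy; reaction energies are ranked with their signs, the more negative being the lower, and not ranked at 1.0 kcal/mol or less apart.

The 4-methylphenyl member has a reaction energy of -44.6 kcal/mol in the gas phase, the 4-methoxyphenyl member one of -43.1 kcal/mol, so that the 4-methylphenyl member lies 1.5 kcal/mol lower.

The 4-methylphenyl member's reaction energy in a conductor-like polarizable continuum model of toluene amounts to -44.3 kcal/mol, the 4-methoxyphenyl member's to -42.8 kcal/mol: a difference of 1.5 kcal/mol, and the 4-methylphenyl member lies lower.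

The 4-methoxyphenyl member's reaction energy less the 4-methylphenyl member's equals the energy of an exchange on paper, in which the 4-methoxyphenyl member's reaction runs forwards and the 4-methylphenyl member's backwards.

On going from the gas phase to the conductor-like model of toluene the reaction energy of the 4-methylphenyl member shifts by +0.3 kcal/mol, the one of the 4-methoxyphenyl member by +0.3 kcal/mol; the difference is +1.5 kcal/mol both times: unchanged to the tenth.

Within the class (122 counted pairs from 78 reactions), the median shift of a reaction energy is 0.9 kcal/mol in size, the median change of a difference 0.4 kcal/mol; eight in ten differences change by 0.7 kcal/mol or less; a lower member can be named in the gas phase in 107 pairs: in the conductor-like model of toluene the same member is lower in 100, the other in none, and the call is too close in 7; this pair was itself counted.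

Looking ahead to the next pair of this class, the difference in the gas phase is kept as the estimate in the conductor-like model of toluene, with 0.7 kcal/mol either way covering eight cases out of ten; the lower member stays the lower in 100 of 107 pairs that can be ranked; for a single reaction energy the median shift is 0.9 kcal/mol, two times the difference's 0.4 kcal/mol or more; agreement between the two settings is counted; the accuracy of the continuum model is a separate matter.

In this pair the difference is the same to the tenth at both settings, within the rule's 0.7 kcal/mol; the ranking is the same both times: the 4-methylphenyl member lies lower in the gas phase and in the conductor-like model of toluene.

How often such an estimate holds was counted on some computed cases of the class; for further cases it may hold less often.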